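`Cl[C:8]#[N+:2][N-:4]c1ccccc1.CCC[C:6]#[N:3]`

Start with the ring of five atoms in which the bonds change: C8, N2 and N4 come from one partner, C6 and N3 from the other. The reaction as drawn is `Cl[C:8]#[N+:2][N-:4]c1ccccc1.CCC[C:6]#[N:3]>>CCC[c:6]1[n:4](-c2ccccc2)[n:2][c:8](Cl)[n:3]1`. The step drawn here, read from left to right, is a 1,3-dipolar cycloaddition of a nitrile imine to a cyano group.

Read along the chlorine-bearing partner, the atoms run C8, N2, N4. C8 carries the chlorine and is drawn with a triple bond to N2, which bears a positive formal charge. N2 is joined to N4, which bears a negative formal charge and holds the phenyl ring. Read along the other partner, they run C6, N3. C6 carries a propyl chain and is drawn with a triple bond to N3. C8-N3 is a new bond, and so is N4-C6. Going round, the ring runs C8, N2, N4, C6, N3 and back to C8. In the drawn product it holds three nitrogens and two carbons, with the phenyl ring on N4, the propyl chain on C6 and the chlorine on C8, while N2 and N3 carry no group. Both formal charges and both triple bonds are gone from that drawing, and every atom of the two partners is still there. C8-N2, N2-N4 and N3-C6 stay as bonds of the ring.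

By bond order is meant the Wiberg bond order in the IAO basis, by charge the IAO charge. The setting, unless another is named: electronic energy, B3LYP-D3(BJ)/def2-SVP, the gas phase, with a barrier measured from the complex of the two partners. Follow the path from the reactant end and watch two pairs of atoms: C8 with N3, and N4 with C6. In the calculation, the point at 26% of the stretch of the path in which the bonds change has an electronic energy at B3LYP-D3(BJ)/def2-SVP in the gas phase of 11.3 kcal/mol above the complex of the two partners, with 2.12 Å for C8-N3 (bond order 0.25), 2.40 Å for N4-C6 (0.16).

Where does the transition state lie? The transition state is reached at 27% of the stretch of the path in which the bonds change. How far have the bond changes come by then? Judged by how far the bond changes have come at the transition state, 17% on average (under 40% early, over 60% late), the transition state is early; the per cent of the stretch says where it lies on the way, which is another measure. How high does the energy stand there? The calculation gives a barrier of 11.4 kcal/mol at B3LYP-D3(BJ)/def2-SVP in the gas phase, in electronic energy, above the complex of the two partners, next to a barrier of 12.6 kcal/mol at ωB97M-V/def2-TZVP//B3LYP-D3(BJ)/def2-SVP in the gas phase, in electronic energy, above the complex of the two partners. The path has a single stage.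

What lengths and bond orders do C8-N3 and N4-C6 reach at the close of the stretch? In the computed path, the point at 99% of the stretch of the path in which the bonds change has an electronic energy at B3LYP-D3(BJ)/def2-SVP in the gas phase of 52.9 kcal/mol below the complex of the two partners, with 1.38 Å for C8-N3 (bond order 1.25), 1.47 Å for N4-C6 (1.16). By the calculation, from the point at 99% of that stretch the energy has 21.1 kcal/mol yet to fall to the minimum at the product end of the path. The computed step has a reaction energy of -74.0 kcal/mol at B3LYP-D3(BJ)/def2-SVP in the gas phase, in electronic energy, between the minima at the two ends of the path.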